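`CC(C)(C)[C:6](/[CH:2]=[N:5]/C)=[C:1](\C)[CH3:3]`

Making H3-N5 and breaking H3-C3 is what the reaction `CC(C)(C)[C:6](/[CH:2]=[N:5]/C)=[C:1](\C)[CH3:3]>>CC(C)(C)/[C:6](=[CH:2]/[NH:5]C)[C:1](C)=[CH2:3]` asks for: within one molecule, the hydrogen H3 passes from the carbon C3 to the nitrogen N5. The reactant is an imine conjugated with a carbon-carbon double bond. Its nitrogen N5 bears a methyl group and is double-bonded to C2, a carbon with one hydrogen. C2 is joined by a single bond to C6, which is double-bonded to C1. C6 is the middle atom of the chain from C3 to N5, and it bears a tert-butyl group. C1 carries two methyl groups, and one of them is C3, the carbon with H3 among its three hydrogens. Along the chain from C3 to N5 each drawn bond changes: C3-C1 rises to a double bond, C1-C6 drops to a single bond, C6-C2 rises to a double bond, and C2-N5 drops to a single bond. The product is a dienamine in which C3 is a methylene end and N5 bears the former H3 beside its methyl group. Of this reaction's class 38 reactions are computed by us and summarised on a card (the numbers of one class's reactions, counted together); each is, as drawn, a [1,5] sigmatropic shift of hydrogen from a methyl group, cis to the imine carbon and facing the lone pair of nitrogen, to the nitrogen of a 1-azadiene, giving a dienamine; these reactions all start from an aldimine of 3-methylbut-2-enal with a carbon group on nitrogen or an N-methyl aldimine of a 2-substituted 3-methylbut-2-enal. Energies are electronic energies at ωB97M-V/def2-TZVP//B3LYP-D3(BJ)/def2-SVP in the gas phase; a barrier counts from the minimum at the reactant end of the path. From 28.1 kcal/mol to 29.5 kcal/mol run the middle eight tenths of the card's barriers; the median of all is 28.9 kcal/mol. On its own members, one left out at a time, the card's estimate errs by 0.5 kcal/mol on the mean and stays within two kcal/mol for 100% of them. Without this reaction in the count the card's median, its estimate, is 29.0 kcal/mol. This reaction's own calculation finds a barrier of 27.4 kcal/mol. That lies under the lower end of the span of the card's middle eight tenths. The estimate missed by 1.6 kcal/mol, too high; that is larger than the card's mean error of 0.5 kcal/mol. At the saddle point, in eight of ten of the card's reactions H3-N5 measures between 1.31 Å and 1.33 Å; the card's estimate is 1.32 Å, the calculated length 1.31 Å; in eight of ten of the card's reactions H3-C3 measures between 1.39 Å and 1.41 Å; the card's estimate is 1.40 Å, the calculated length 1.38 Å.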